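I start with the drawing: `c1([N+](=O)[O-])cc2[C@]3(N(C)C(=O)N(C[CH:5]=[CH2:2])c2[c:6]c1)NC(NC3=O)=O>>c1c([N+](=O)[O-])cc2[C@]3(C(NC(=O)N3)=O)N(C)C(N3C[CH:5][CH2:2][c:6]1c23)=O`. C6 is a carbon of the six-membered carbon ring, and it bears the open valence. Next to it stands the ring carbon that carries the nitrogen with the allyl group. C5 is the inner alkene carbon of that allyl group, and C2 is its terminal methylene carbon. One ring carbon lies between C6 and the carbon with the nitro group. So the reacting atoms all sit on one molecule.

One bond forms: C2-C6 closes. C2-C5 becomes a single bond, and in the product C5 bears the open valence. The step is a closure of a six-membered ring by an aryl radical onto an allyl group.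

The forecaster reasoned that an aryl radical is very reactive. It expected a strongly exothermic closure and an early transition state. The forecaster thought the barrier would come mostly from geometry. It reasoned that the allyl group must fold for C2 to reach the radical orbital, and that the short tether resists this. An early transition state should keep the forming C2-C6 bond long.

Now the transition state. How far apart are C2 and C6 there? The optimised structure has a C2-C6 distance of 2.33 Å in the transition state. The guess of 2.31 Å for C2-C6 proved 0.02 Å too short. I turn to C2-C5 and set the three pictures side by side: a C2-C5 distance of 1.32 Å at the path's reactant end, a C2-C5 distance of 1.34 Å in the transition structure, a C2-C5 distance of 1.48 Å at the end of the path.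

I need an energy now. Numbers mean gas-phase electronic energy, counted from the path's first minimum. The source of both geometries and energies is the neural network potential OrbMol v2. How high is the climb? It comes out as a barrier of 4.5 kcal/mol. As to the height, the blind guess of 8.0 kcal/mol for the barrier turned out 3.5 kcal/mol too high. And the energy of the whole step? This closure comes with a reaction energy of -39.7 kcal/mol between the two end minima. The path was traced from one starting conformer. The potential approximates ωB97M-V/def2-TZVPD.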